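Here is today's case on the board: `CC[CH:4]=[N+:2]=[N-:7].c1coc(C[C:5]#[CH:8])n1>>CC[C@H:4]1[N:2]=[N:7][C:5](Cc2ncco2)=[CH:8]1`.

The forecaster thought of the diazo group as the dipole of this step. As drawn, from left to right, this step is a 1,3-dipolar cycloaddition of a diazo compound to an alkyne. Partner A is `CC[CH:4]=[N+:2]=[N-:7]`, which bears N2, C4 and N7, and partner B is `[CH:8]#[C:5]Cc1ncco1`, which bears C5 and C8.

Now read the drawing with me. What is bonded to what? In partner A, N2 stands between C4 and N7, and C4 carries the ethyl group. In partner B, C8 is the terminal alkyne carbon, and C5 carries the methylene group that leads on to the oxazole ring. Two bonds form, C4-C8 and N7-C5. C4-N2 drops to a single bond, and C8-C5 drops from a triple to a double bond. The product ring holds five atoms: C4, N2, N7, C5 and C8.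

So what would somebody expect who has only these drawings? The forecaster judged C4 to be the nucleophilic end of the dipole and N7 the electrophilic end. It reasoned that the methylene spacer would insulate the triple bond from the oxazole ring. It thought the alkyne would behave like a simple monoalkyl acetylene with only weak polarization. It reasoned that the terminal carbon C8 would be the natural site of attack for C4. The forecaster expected N7 to bond to C5, the carbon that carries the alkyl substituent. It expected C4-C8 to run clearly ahead of N7-C5 at the transition state. It expected both contacts to remain distant from their final single-bond values. The forecaster concluded that the transition state would be central, neither early nor late.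

And the height of the climb? The forecaster reasoned that two nearly linear pieces would have to come together and that the dipole would have to bend. It expected little electronic push from either side since the alkyne would lack a strong acceptor. It expected the lost translational and rotational freedom to add to the barrier in free energy.

Now open the calculation. What kind of path does it find? The path has a single stage.

Go to the saddle point and measure the carbon-carbon contact. The optimised structure has C4-C8 at 2.25 Å at the transition state. The forecast of 2.20 Å for C4-C8 is 0.05 Å shorter than the calculated value and counts as a hit. Turn to the nitrogen-carbon contact, where you read N7-C5 at 2.39 Å. The forecast of 2.45 Å for N7-C5 is 0.06 Å longer than the calculated value and counts as a hit. For scale, the product carries C4-C8 at 1.49 Å at the product end of the path and N7-C5 at 1.44 Å.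

A word on conventions before the next question: bond orders are Wiberg bond orders in the IAO basis and charges are IAO charges, at B3LYP-D3(BJ)/def2-SVP. What do the two new bonds look like at the saddle point? The bond order of N7-C5 at the transition state, 0.22, is smaller than that of C4-C8, 0.29. Now the bonds already present in the partners. The saddle point carries a C4-N2 bond order of 1.32 at the transition state, a C8-C5 bond order of 2.59 and an N2-N7 bond order of 2.28. And what share of the change have the new bonds made? C4-C8 has made 29% of its change in bond order, and N7-C5 has made 20% of its change in bond order. On average the two forming bonds stand at 24% of their change in bond order. The blind forecast that the transition state would be central does not hold: the saddle point is early.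

Now the energies, and first the convention: the level is ωB97M-V/def2-TZVP//B3LYP-D3(BJ)/def2-SVP in the gas phase, the energies are given in free energy (low modes after Grimme, 1 M) and a barrier is counted from the complex of the two partners, unless something else is named. Begin with the frontier orbitals of the two molecules. Partner A offers the HOMO of partner A at -5.7 eV at B3LYP-D3(BJ)/def2-SVP and the LUMO of partner A at -1.2 eV at B3LYP-D3(BJ)/def2-SVP. Partner B offers the HOMO of partner B at -6.9 eV at B3LYP-D3(BJ)/def2-SVP and the LUMO of partner B at -0.3 eV at B3LYP-D3(BJ)/def2-SVP. Which pairing of occupied and empty orbitals lies closer? The gap from the HOMO of partner A to the LUMO of partner B at B3LYP-D3(BJ)/def2-SVP, 5.3 eV, is smaller than the gap from the HOMO of partner B to the LUMO of partner A at B3LYP-D3(BJ)/def2-SVP, 5.7 eV.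

What separates the two ends of the path? In the calculation the step has a reaction energy of -50.7 kcal/mol at ωB97M-V/def2-TZVP//B3LYP-D3(BJ)/def2-SVP in the gas phase, in free energy (low modes after Grimme, 1 M), between the minima at the two ends of the path. And the climb to the saddle point, the question you have been waiting for? Here you read an 18.6 kcal/mol barrier at ωB97M-V/def2-TZVP//B3LYP-D3(BJ)/def2-SVP in the gas phase, in free energy (low modes after Grimme, 1 M), above the complex of the two partners. The blind forecast of 23.0 kcal/mol for the barrier in free energy (low modes after Grimme, 1 M) above the complex of the two partners at ωB97M-V/def2-TZVP//B3LYP-D3(BJ)/def2-SVP in the gas phase lies 4.4 kcal/mol over the calculated value.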